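`C[c:10]1[n:2][n:9][cH:11][n:7][n:6]1.CO[CH:3]=[CH2:1]>>CO[C@H:3]1[C@:10]2(C)[N:2]=[N:9][C@@H:11]([N:7]=[N:6]2)[CH2:1]1`

`C[c:10]1[n:2][n:9][cH:11][n:7][n:6]1.[CH2:3]=[CH2:1]>>C[C@@:10]12[N:2]=[N:9][C@@H:11]([N:7]=[N:6]1)[CH2:1][CH2:3]2`

The two reactions shown share their class: either one, taken from left to right as drawn, is a Diels-Alder reaction of an azine with an alkene or allene.

Both members have the same azine on the left-hand side: a six-membered ring of C10, N2, N9, C11, N7 and N6, with a methyl group on C10 and a hydrogen on C11. Beside it stands an alkene with the double bond C3-C1. The right-hand side of each reaction is a single bicyclic molecule with C10 and C11 as its bridgeheads. For both members, the right-hand side has two bonds that the left-hand side lacks: C10-C3 and C11-C1. The double bond between C3 and C1 is gone, as C3-C1 drops to a single bond. The ring bonds C10-N2, C10-N6, N9-C11 and N7-C11 each drop to a single bond, while N2-N9 and N6-N7 each rise to a double bond. Three two-atom bridges then link C10 and C11: C3-C1, N2-N9 and N6-N7. The one group changed is on C3: a methoxy group, bonded through its oxygen, in the methoxy member, and a hydrogen in the hydrogen member. On each side of each reaction, that group sits directly on C3, an atom whose bonds change.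

Either member's reaction energy is a difference between the separate, relaxed molecules of the two sides: right-hand side less left-hand side; lower means more negative or less positive, and a lower member is named only where the two differ by more than 1.0 kcal/mol; only the level changes; the reaction energies stay electronic and in the gas phase; the four numbers rest on the structures optimised at B3LYP-D3(BJ)/def2-SVP.

At B3LYP/def2-SVP the reaction energy of the methoxy member is -9.0 kcal/mol and that of the hydrogen member -18.1 kcal/mol, so that the hydrogen member lies 9.1 kcal/mol lower.

The methoxy member has a reaction energy of -17.0 kcal/mol at B3LYP-D3(BJ)/def2-SVP, the hydrogen member one of -24.9 kcal/mol; the hydrogen member's reaction energy is the lower of the two, by 7.9 kcal/mol.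

The hydrogen member's reaction energy less the methoxy member's equals the energy of an exchange on paper, in which the hydrogen member's reaction runs forwards and the methoxy member's backwards.

As the level changes, the methoxy member's reaction energy shifts by -8.0 kcal/mol, the hydrogen member's by -6.8 kcal/mol; the difference between the two changes by 1.2 kcal/mol, from -9.1 kcal/mol to -7.9 kcal/mol.

From 277 reactions of this class 319 pairs were formed and counted: by size, reaction energies shift by 10.3 kcal/mol in the median and differences change by 1.0 kcal/mol; eight in ten differences change by no more than 2.0 kcal/mol; 261 pairs can be ranked at B3LYP/def2-SVP, and at B3LYP-D3(BJ)/def2-SVP the ranking is unchanged in 209, reversed in 1 and lost, as too close, in 51; the pairs counted for the class include this pair.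

Looking ahead to the next pair of this class, the difference at B3LYP/def2-SVP is kept as the estimate at B3LYP-D3(BJ)/def2-SVP, with 2.0 kcal/mol either way covering eight cases out of ten; of the 261 ranked pairs the ranking survives in 209; single reaction energies are shifted at least twice as much, 10.3 kcal/mol against 1.0 kcal/mol in the median; agreement between the two settings is counted; the accuracy of either level is a separate matter.

Held against that rule, this pair's difference changes by 1.2 kcal/mol, within the rule's 2.0 kcal/mol; at B3LYP/def2-SVP as at B3LYP-D3(BJ)/def2-SVP, the lower reaction energy belongs to the hydrogen member.

How often such an estimate holds was counted on some computed cases of the class; for further cases it may hold less often.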